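Study note, a nitrile oxide adding across the alkene of an unsaturated aldehyde: `C[C:8]#[N+:3][O-:9].C/[CH:2]=[CH:5]/C=O>>C[C:8]1=[N:3][O:9][C@@H:5](C=O)[C@@H:2]1C`.

Bonds to make: C8-C2 and O9-C5. That is two new bonds, and nothing breaks outright. C2-C5 drops to a single bond, and C8-N3 goes from a triple bond to a double bond. N3-O9 is drawn single on both sides, so the drawing alone says nothing about it.

Now the partners, atom by atom. In `C[C:8]#[N+:3][O-:9]` a methyl group stands on C8, C8 is triple-bonded to N3, and N3 is bonded to O9. N3 carries the formal plus charge and O9 the formal minus charge. In `C/[CH:2]=[CH:5]/C=O` C2 bears a methyl group and C5 bears the formyl group, and these two groups are drawn trans across C2-C5. The formyl group carries no labels, and none of its bonds changes in the drawing.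

Which end goes to which? Each alkene carbon takes one end of the three-atom chain C8, N3, O9: C8 bonds to the methyl-bearing C2, and O9 bonds to the formyl-bearing C5.

Walk round the product `C[C:8]1=[N:3][O:9][C@@H:5](C=O)[C@@H:2]1C`: C8, N3, O9, C5, C2 and back to C8. That makes a five-membered ring with nitrogen and oxygen as neighbours, an isoxazoline. C8 keeps its methyl group and holds the double bond to N3. C5 now carries the ring oxygen and the formyl group, C2 carries the methyl group, and both are drawn as stereocentres. The product is drawn with no formal charges, and every atom of both partners ends up in it.

At the saddle point the reacting atoms form a ring of five atoms, and the formyl C=O is s-cis to the reacting C2-C5 double bond.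

No structure was relaxed in a solvent: each number there rests on single points at the gas-phase geometries and is set against the gas phase; energies are electronic, at B3LYP-D3(BJ)/def2-SVP, the barrier counted from the complex of the two partners; 0.5 kcal/mol or less counts as about the same.

For this step the calculation finds a barrier of 14.3 kcal/mol in the gas phase.

For acetonitrile, the conductor-like model lowers the barrier by 0.7 kcal/mol; SMD lowers it by 0.6 kcal/mol.

For toluene, the conductor-like model lowers the barrier by 0.3 kcal/mol; SMD raises it by 0.2 kcal/mol: both count as about the same as in the gas phase.

In the conductor-like model the barrier comes out about the same in acetonitrile and in toluene: 0.4 kcal/mol apart.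

The charges are IAO charges.

The labelled atoms are C8, N3 and O9 of the nitrile oxide and C2 and C5 of the alkene unit, where C8-C2 and O9-C5 form, C2-C5 drops to a single bond and C8-N3 goes from a triple bond to a double bond.

The labelled atoms bear about as much charge, whatever its sign, at the transition state as at the reactant end of the path: within 0.10 e.

In every 100 of the 8,461 steps computed alike whose labelled atoms bear about as much charge, signs aside, at the transition state, within 0.10 e, acetonitrile in the conductor-like model lowers the barrier in 54, raises it in 13 and leaves it about the same in 33: this step belongs to the 54 with the lower barrier; in SMD acetonitrile lowers this step's barrier.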